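Let us put both molecules on the board and read them as drawn. The first is `CC[C:7]#[N+:2][O-:5]`: an ethyl group sits on C7, C7 is triply bonded to N2, N2 carries the formal positive charge and O5, at the end of the chain, the formal negative one. The second is `O=C1C=CC(=O)[CH:4]=[C:8]1Br`, a six-membered ring with two carbonyl groups and two ring double bonds. We care about the double bond C4-C8. C8 carries the bromine, C4 carries a hydrogen, and each of the two has a carbonyl carbon as its ring neighbour.

The product is `CC[C:7]1=[N:2][O:5][C@:8]2(Br)C(=O)C=CC(=O)[C@H:4]12`. Two bonds form: C7-C4 closes on the hydrogen-bearing carbon, and O5-C8 closes on the brominated carbon. C7-N2 drops to a double bond, and C4-C8 drops to a single bond. At the saddle point the reacting atoms C7, N2, O5, C8 and C4 form a ring of five atoms. The other ring double bond and both carbonyl groups appear unchanged on both sides of the arrow.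

What do we want to know? How high is the barrier for this step, and how does the number differ when we keep the same optimised structures and change only the level at which the energy is evaluated? The saddle point and the minima on both sides were optimised at B3LYP-D3(BJ)/def2-SVP, and every other level is a single point on those structures. Before any energy goes on the board, a word on convention: unless something else is named, an energy here is an electronic energy at B3LYP-D3(BJ)/def2-SVP in the gas phase, and a barrier is counted from the separated molecules.

We take the levels by name, one after another. For the height of the saddle point, on the geometries optimised at B3LYP-D3(BJ)/def2-SVP, the saddle point's and those of the minima on both sides, the barrier in electronic energy above the separated molecules in the gas phase comes to 2.7 kcal/mol at B3LYP-D3(BJ)/def2-SVP, 6.5 kcal/mol at B3LYP-D3(BJ)/def2-TZVP, 7.0 kcal/mol at M06-2X/6-31G(d), 11.6 kcal/mol at M06-2X/def2-TZVP and 10.8 kcal/mol at ωB97X-D/def2-TZVP.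

Then the energy of the whole step, in the same order. The geometry's own level gives a reaction energy of -37.0 kcal/mol in electronic energy between the separate, relaxed molecules of the two sides at B3LYP-D3(BJ)/def2-SVP in the gas phase. Next on the board comes a reaction energy of -32.2 kcal/mol in electronic energy between the separate, relaxed molecules of the two sides at B3LYP-D3(BJ)/def2-TZVP//B3LYP-D3(BJ)/def2-SVP in the gas phase. We then write a reaction energy of -45.9 kcal/mol in electronic energy between the separate, relaxed molecules of the two sides at M06-2X/6-31G(d)//B3LYP-D3(BJ)/def2-SVP in the gas phase. Beneath it stands a reaction energy of -38.4 kcal/mol in electronic energy between the separate, relaxed molecules of the two sides at M06-2X/def2-TZVP//B3LYP-D3(BJ)/def2-SVP in the gas phase. The remaining entry is a reaction energy of -37.9 kcal/mol in electronic energy between the separate, relaxed molecules of the two sides at ωB97X-D/def2-TZVP//B3LYP-D3(BJ)/def2-SVP in the gas phase.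

Now we return to the barrier and set each of the other levels against the geometry's own. Keeping our order, going from B3LYP-D3(BJ)/def2-SVP to B3LYP-D3(BJ)/def2-TZVP//B3LYP-D3(BJ)/def2-SVP, in electronic energy in the gas phase, raises the barrier, counted from the separated molecules, by 3.8 kcal/mol. For the next name, going from B3LYP-D3(BJ)/def2-SVP to M06-2X/6-31G(d)//B3LYP-D3(BJ)/def2-SVP, in electronic energy in the gas phase, raises the barrier, counted from the separated molecules, by 4.3 kcal/mol. Then going from B3LYP-D3(BJ)/def2-SVP to M06-2X/def2-TZVP//B3LYP-D3(BJ)/def2-SVP, in electronic energy in the gas phase, raises the barrier, counted from the separated molecules, by 8.9 kcal/mol. And to close the column, going from B3LYP-D3(BJ)/def2-SVP to ωB97X-D/def2-TZVP//B3LYP-D3(BJ)/def2-SVP, in electronic energy in the gas phase, raises the barrier, counted from the separated molecules, by 8.1 kcal/mol.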